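Seeing an allyl ether hanging on a benzene ring, the forecaster thought at once of a shift of the allyl group from oxygen to the neighbouring ring carbon. The starting material is `FC(F)c1c[c:8]([O:2][CH2:5][CH:7]=[CH2:11])[cH:9][cH:10][cH:4]1` and the product is `FC(F)C1=C[C:8](=[O:2])[C@@H:9]([CH2:11][CH:7]=[CH2:5])[CH:10]=[CH:4]1`. Read off the drawings, the job is plain enough. O2-C5 breaks, and C9-C11 forms as the new bond between the far end of the allyl chain and the ring position next to the oxygen-bearing carbon. C8-O2 rises to a double bond, so the ether oxygen becomes a ketone oxygen. C5-C7 rises to a double bond, and C7-C11 drops to a single bond, so the alkene moves along the chain. C9 now carries four single bonds, and the six-membered carbocycle of the product is drawn as a dienone. The difluoromethyl group stays where it was, on a ring carbon that takes no part. Six of the labelled atoms form the ring at the saddle point, and the path looked at here is the boat.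

The forecaster reasoned that the bond to oxygen would be stretched while the new carbon-carbon bond would still be long. It thought that giving up the benzene ring should make the climb harder than in a purely aliphatic case. The forecaster judged the dienone to be less stable than the ether, and it reasoned that this should push the saddle point somewhat toward the product side. Even so, the forecaster expected the bonding changes to be roughly midway there, and its guess was a central transition state. The difluoromethyl group was expected to matter only slightly, perhaps adding a little to the barrier. The forecaster argued that the boat should cost extra over a chair, and that tying down the flexible allyl chain should add to the free energy. From all this it guessed a barrier and one length for each of the two bonds that form and break.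

Now to the optimised saddle point, starting with the new carbon-carbon bond. The two carbons stand apart by a C9-C11 distance of 2.27 Å at the transition state, on the way to a C9-C11 distance of 1.56 Å at the product end of the path. The blind forecast of 2.25 Å for C9-C11 at the transition state is 0.02 Å shorter than the calculated value and counts as a hit. The ether bond starts from an O2-C5 distance of 1.42 Å at the reactant end of the path, and the calculation finds an O2-C5 distance of 2.21 Å at the transition state. On this second length, the forecast of 1.95 Å for O2-C5 is 0.26 Å shorter than the calculated value.

How far have the two bonds come in terms of bonding? A word on definitions is needed here: the bond orders are of Wiberg's kind, in the IAO basis and the charges are IAO charges, at B3LYP-D3(BJ)/def2-SVP. By that count C9-C11 stands at 36% of its change in bond order at the transition state, whereas O2-C5 stands at 74% of its change in bond order. Other bonds of the reacting ring tell their part as well, with a bond order of 1.48 for C8-O2 and a bond order of 1.17 for C9-C8. Computed over both bonds, on average the two forming and breaking bonds stand at 55% of their change in bond order. As to where the saddle point lies along the way, the blind forecast that the transition state would be central holds: this is a central transition state.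

What remains is the height of the climb. For the energies, what follows is free energy (low modes after Grimme, 1 atm) at ωB97M-V/def2-TZVP on geometries from B3LYP-D3(BJ)/def2-SVP in the gas phase wherever nothing else is named, with each barrier counted from the minimum at the reactant end of the path. The boat path comes out with a barrier of 43.3 kcal/mol in free energy (low modes after Grimme, 1 atm) above the minimum at the reactant end of the path at ωB97M-V/def2-TZVP//B3LYP-D3(BJ)/def2-SVP in the gas phase. The blind forecast of 38.0 kcal/mol for the barrier in free energy (low modes after Grimme, 1 atm) above the minimum at the reactant end of the path at ωB97M-V/def2-TZVP//B3LYP-D3(BJ)/def2-SVP in the gas phase lies 5.3 kcal/mol under the calculated value.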